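Read as drawn, `CCC[C@@H:4]1[CH:8]=[CH:7][CH:1]=[CH:9]1>>CCC[C:4]1=[CH:8][CH:7]=[CH:1][CH2:9]1` places a propyl group and the hydrogen H4 on C4, the one saturated carbon of a five-membered ring. The step drawn here, read from left to right, is a [1,5]-sigmatropic hydrogen shift.

The propyl group is joined to C4 through its methylene end and is an unbranched chain of three carbons. C4 has two ring neighbours, C8 and C9, and each of them is an alkene carbon bearing one hydrogen. C8 is double-bonded to C7, C9 is double-bonded to C1, and a single bond joins C7 and C1, so the four carbons C8, C7, C1 and C9 form a conjugated diene closed into a ring by C4. C7 and C1 also bear one hydrogen each. Read around the ring from C4, the two arms hold the same sequence of atoms, and the step as drawn takes C9 as the carbon that receives H4.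

The H4-C4 bond breaks and the H4-C9 bond forms. In the same step, C4-C8 rises to a double bond and C7-C1 rises to a double bond, whereas C8-C7 drops to a single bond and C1-C9 drops to a single bond. The five-membered ring stays closed, and the propyl group stays on C4. The product has C9 as its new saturated ring carbon, a methylene bearing H4, and C4 as an alkene carbon bearing the propyl group and no hydrogen.

Counted from the reactant at its lowest located minimum: electronic energies, gas phase, geometries from B3LYP-D3(BJ)/def2-SVP throughout. This step's barrier reads 24.3 kcal/mol at B3LYP-D3(BJ)/def2-SVP and 25.1 kcal/mol at B3LYP-D3(BJ)/def2-TZVP, a move by +0.8 kcal/mol. For that change the class's median is +1.4 kcal/mol over 502 steps computed alike; eight of ten lie between +0.7 kcal/mol and +1.9 kcal/mol; this step lies inside that span. In eight of ten or more of these steps the class's median, added to the barrier at B3LYP-D3(BJ)/def2-SVP, gave the barrier at B3LYP-D3(BJ)/def2-TZVP to within 0.7 kcal/mol: on a next step of the class computed alike allow for that much. For this step too the sum came within the allowance: 25.7 kcal/mol, 0.6 kcal/mol from its barrier at B3LYP-D3(BJ)/def2-TZVP.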